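Notes to self on this one. Bonds to make and break, by label, in `C=C[CH2:8][CH2:4][S@:9](C)=[O:7]>>C=C[CH:8]=[CH2:4].C[S:9][OH:7]`: H8-O7 forms, H8-C8 breaks, C4-S9 breaks, and C8-C4 rises to a double bond. The step drawn here, read from left to right, is a sulfoxide syn elimination.

That makes one bond formed and two broken, with C8-C4 counted apart as a change of order. The reactant is one neutral molecule, an open chain with no ring anywhere. Reading along it: a terminal vinyl group, then C8, then C4, then S9. C8 is a methylene carbon: it bears the vinyl group, H8, one further hydrogen and C4. C4 is a methylene carbon too, with two hydrogens, C8 and S9. S9 is the sulfoxide sulfur: it bears C4, a methyl group and O7, with O7 drawn doubly bonded, and the drawing marks S9 as a stereocentre. O7 bears nothing but S9 in the reactant.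

Walking the bonds from H8 gives C8, C4, S9, O7, and H8-O7 is the new bond between the two ends of that run of atoms. The vinyl group on C8 and the methyl group on S9 stand outside the list of changes.

Two molecules come out. One is butadiene, whose new double bond is C8-C4, with C4 now a terminal methylene end. The other is methanesulfenic acid, where S9 bears the methyl group and singly bonded O7, and O7 now bears the former H8.

Both barriers count from the reactant at its lowest located minimum, at B3LYP-D3(BJ)/def2-SVP in the gas phase, with geometries and harmonic frequencies of that level; in this class one molecule passes through the saddle point. Vibrations keep half a quantum each even at absolute zero: the zero-point energy; its change on the way to the saddle point goes into the barrier. In electronic energy 22.1 kcal/mol, with zero-point energy 18.2 kcal/mol: this reaction's correction comes to -3.9 kcal/mol. 66 reactions of the class are counted: their median correction is -4.0 kcal/mol, and four of five run from -4.3 kcal/mol to -3.6 kcal/mol. What to try on a further reaction of the class: take off 4.0 kcal/mol, allow a margin of 0.4 kcal/mol; at least four cases in five stayed inside that. Here: 22.1 kcal/mol less 4.0 kcal/mol leaves 18.1 kcal/mol, against 18.2 kcal/mol computed: 0.1 kcal/mol apart, inside the margin.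

How often such an estimate holds was counted on some computed cases of the class; for further cases it may hold less often.

B3LYP-D3(BJ)/def2-SVP puts this step's electronic barrier too low: on the same geometries ωB97M-V/def2-TZVP gives 33.6 kcal/mol.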